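`N#CC[C@@H:6]1[CH2:1][CH:4]=[N:3]1`

The one bond that has to break is C1-C6, the ring bond between the methylene carbon and the saturated carbon that carries the side chain. Nothing new is joined to anything else, and the remaining work is a reshuffling of bond orders along the atoms that stay connected: C1-C4 rises to a double bond, N3-C6 rises to a double bond, and C4-N3 drops to a single bond.

As a synthetic chemist I start with what is in the flask on the drawing. The starting material is `N#CC[C@@H:6]1[CH2:1][CH:4]=[N:3]1`, a four-membered ring of three carbons and one nitrogen, with one carbon-nitrogen double bond inside the ring. Walking round it, C6 is the saturated carbon on nitrogen, and it is bonded to N3 and to C1. C1 is a plain methylene carbon, and it links C6 to C4. C4 carries one hydrogen and is the carbon of the ring's double bond to N3. N3 carries no hydrogen and no group.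

The one substituent on the ring sits on C6, next to its hydrogen. It is a cyanomethyl group, with the cyano group one methylene away from C6. C6 is also the one stereocentre of the starting material.

The product is `N#CC/[CH:6]=[N:3]/[CH:4]=[CH2:1]`, an open chain with no ring and no stereocentre. The chain runs C1, C4, N3, C6 and on into the side chain. C1 ends up as the methylene at the free end of the chain, and N3 ends up inside the chain, between C4 and C6. The cyanomethyl group stays on C6, untouched, at the opposite end from C1. C4 and C6 each keep their one hydrogen, and C1 keeps its two. The whole change, with its labels, is `N#CC[C@@H:6]1[CH2:1][CH:4]=[N:3]1>>N#CC/[CH:6]=[N:3]/[CH:4]=[CH2:1]`.

As drawn, this reaction is a four-electron ring opening of a 1-azetine; a card of that class is counted over 46 such reactions that we have computed ourselves, each with a path that joins its two ends; all of them are computed here along the path that forms the new carbon-nitrogen double bond in the (E) form, and start from a 1-azetine with a group at position 4, the saturated carbon on nitrogen. At ωB97M-V/def2-TZVP//B3LYP-D3(BJ)/def2-SVP in the gas phase, all energies are electronic; a barrier counts from the minimum at the reactant end of the path. The card's median barrier is 30.6 kcal/mol, and eight of ten of its barriers lie between 26.7 kcal/mol and 34.4 kcal/mol. As an estimate for a member left out, the median of the others has a mean absolute error of 2.3 kcal/mol; for 59% of the members it lies within two kcal/mol. This reaction's own estimate, made without it, is 30.6 kcal/mol. Calculated, the barrier is 35.7 kcal/mol. Against the card's middle eight tenths this barrier lies over the span's upper end. The estimate came out 5.1 kcal/mol too low, a miss larger than the card's mean error of 2.3 kcal/mol. At the saddle point, for C1-C6 the card's middle eight tenths run from 2.06 Å to 2.11 Å, the card's estimate is 2.09 Å, the calculated length 2.10 Å. By how far its bonds have changed, this is a central transition state.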